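`CC(C)(C)[N+:9](=[CH2:1])[O-:2].CS[C:6]#[CH:4]`

A tert-butyl group sits on the nitrogen N9 and a methylthio group on the alkyne carbon C6 in `CC(C)(C)[N+:9](=[CH2:1])[O-:2].CS[C:6]#[CH:4]>>CS[C:6]1=[CH:4][CH2:1][N:9](C(C)(C)C)[O:2]1`. As drawn, from left to right, this step is a 1,3-dipolar cycloaddition of a nitrone to an alkyne.

Two molecules stand on the left. The nitrone `[CH2:1]=[N+:9]([O-:2])C(C)(C)C` has C1 as a methylene end with two hydrogens, double-bonded to N9. That nitrogen carries a formal plus charge, and the oxygen O2 on it carries a formal minus charge. The alkyne `[CH:4]#[C:6]SC` is a terminal one: C4 bears one hydrogen and is joined to C6 by the triple bond C4-C6. One molecule stands on the right, `CS[C:6]1=[CH:4][CH2:1][N:9](C(C)(C)C)[O:2]1`, with a five-membered ring that holds its nitrogen and oxygen side by side. Two bonds form. The new bond C1-C4 joins the methylene end of the nitrone to the hydrogen-bearing carbon of the alkyne. The new bond O2-C6 joins the oxygen of the nitrone to the sulfur-bearing carbon of the alkyne. As drawn, C1-N9 drops to a single bond and C4-C6 drops to a double bond, the one carbon-carbon double bond in the ring. The formal charges on N9 and O2 are gone on the right, and the product is drawn as a neutral molecule.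

Throughout this class two molecules become one; energies, geometries and harmonic frequencies alike come from B3LYP-D3(BJ)/def2-SVP, gas phase; both reaction energies are taken between the separate, relaxed molecules of the two sides, the reactant side's energy being taken off the product side's. This step's reaction energy: -49.8 kcal/mol in electronic energy, -46.1 kcal/mol with zero-point energy; the correction is +3.7 kcal/mol. The correction is a change in zero-point energy, the energy that every vibration keeps even at absolute zero: where two molecules join, part of their translation and rotation turns into new vibrations, which add to the product side's zero-point energy. Class aside, over 22,029 computed steps in which two molecules become one, none larger than 28 non-hydrogen atoms, the median correction is +4.5 kcal/mol, four in five from +3.4 kcal/mol to +5.6 kcal/mol; without a class to go by, the estimate is the electronic reaction energy plus 4.5 kcal/mol, give or take 1.1 kcal/mol. That margin comes from the classes counted, most of them cycloadditions, and holds less often outside them. In this one class 424 steps are counted: median correction +3.9 kcal/mol, four fifths of them between +3.3 kcal/mol and +4.3 kcal/mol; the step told here stands inside that range. For a further step of the class: add 3.9 kcal/mol to its electronic reaction energy to obtain the one with zero-point energy; margin 0.6 kcal/mol (how far that range reaches from its median); both margins are on the correction between the two kinds of energy, neither on the level's own error. For this step the count of molecules alone leads to -45.3 kcal/mol, the calculation to -46.1 kcal/mol: a gap of 0.8 kcal/mol, inside the count's margin of 1.1 kcal/mol. By the class's rule the estimate is -49.8 kcal/mol plus 3.9 kcal/mol, or -45.9 kcal/mol: a gap of 0.2 kcal/mol to the computed -46.1 kcal/mol, inside that rule's margin of 0.6 kcal/mol; here the class's rule comes nearer.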